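`N[C:3](=O)[NH:5]O[C:8](O)=[O:1]`

Let us draw the ring of atoms in which the bonds change: O1, C8, N5 and C3, the four reacting atoms that close into a ring at the saddle point. Our starting molecule is `N[C:3](=O)[NH:5]O[C:8](O)=[O:1]`. In it N5 carries a hydrogen, is bonded to the carbonyl carbon C3 on one side and to an oxygen on the other, and that oxygen leads on to C8. C8 holds a hydroxyl group and the carbonyl oxygen O1.

Now the product, `N[C:3](=O)[O:1][C:8]1(O)O[NH:5]1`. We read the changes off the two drawings. N5-C8 forms. C3-O1 forms. N5-C3 breaks. C8-O1 drops to a single bond. So the carbamoyl carbon C3 passes from nitrogen to oxygen. In the drawn product C8, N5 and the oxygen between them make up a ring of three atoms, and C8 now has four single bonds.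

The saddle point and the minima on both sides of it were optimised at B3LYP-D3(BJ)/def2-SVP. The other two levels are single points on those structures.

What do we want to know? How high is the barrier of this step? And how far does the answer depend on the level at which we ask?

We settle our convention before any energy goes on the board: unless something else is named, an energy here is an electronic energy at B3LYP-D3(BJ)/def2-SVP in the gas phase, and a barrier is counted from the minimum at the reactant end of the path.

We take the shifts before the barriers themselves, one level after the other. For the second level, the calculation finds that in electronic energy in the gas phase, the change from B3LYP-D3(BJ)/def2-SVP to M06-2X/def2-TZVP//B3LYP-D3(BJ)/def2-SVP moves the barrier, counted from the minimum at the reactant end of the path, by 0.3 kcal/mol, which counts as about the same. For the third level, in electronic energy in the gas phase, the change from B3LYP-D3(BJ)/def2-SVP to ωB97M-V/def2-TZVP//B3LYP-D3(BJ)/def2-SVP lowers the barrier, counted from the minimum at the reactant end of the path, by 1.3 kcal/mol.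

Now we write the barriers next to the drawing of the four atoms, in the same order of levels: keeping the structures of the saddle point and of the minima on both sides as B3LYP-D3(BJ)/def2-SVP gave them, the barrier in electronic energy above the minimum at the reactant end of the path in the gas phase is 70.8 kcal/mol at B3LYP-D3(BJ)/def2-SVP, 70.4 kcal/mol at M06-2X/def2-TZVP and 69.4 kcal/mol at ωB97M-V/def2-TZVP.

There remains the other end of the path. How does the product minimum stand against the reactant minimum? At the geometry's own level the computed answer is a 33.6 kcal/mol reaction energy in electronic energy between the minima at the two ends of the path at B3LYP-D3(BJ)/def2-SVP in the gas phase. The second level has a 29.9 kcal/mol reaction energy in electronic energy between the minima at the two ends of the path at M06-2X/def2-TZVP//B3LYP-D3(BJ)/def2-SVP in the gas phase. With the third level we obtain a 30.9 kcal/mol reaction energy in electronic energy between the minima at the two ends of the path at ωB97M-V/def2-TZVP//B3LYP-D3(BJ)/def2-SVP in the gas phase.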